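What the forecaster could see was the pair of drawn structures, the list of bonds that change, and the method to be used; what stayed hidden was every number of the calculation. The reactant is `[H]/N=[C:7](/C)[C:4](=C)/[C:9](O)=[N:8]/N` and the product is `[H]/N=[C:7](/C)[N:8](N)[C:9](O)=[C:4]=C`. In the reactant, C7 carries a methyl group and an imine nitrogen and is bonded to C4, which also bears a terminal methylene group. C4 is joined to C9, the carbon with the hydroxyl group, and C9 is doubly bonded to N8, which carries an amino group. In the product, C7 stands on N8. As drawn, C7-N8 forms and C4-C7 breaks. Along with them C9-C4 rises to a double bond, which leaves C4 with two cumulated double bonds, and C9-N8 drops to a single bond. The four reacting atoms C7, C4, C9 and N8 close a ring of four atoms at the transition state.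

From these structures the forecaster reasoned toward a bridged arrangement with the migrating carbon partly bonded to both termini. The forecaster argued that the migrating carbon offers no convenient empty orbital (a mistake, since as an imine carbon it offers the C=N π* orbital) and that neither terminus is charged, so the barrier should be that of an uncatalysed shift in a neutral closed-shell molecule. The forecaster thought that the reactant profits from conjugation which the product would give up. The product was therefore expected to lie above the reactant, and the transition state was expected to be late. On the geometry, the forecaster pictured a breaking bond that would be considerably stretched. The forming bond was expected to be the closer contact of the two, though it should still lie beyond a normal single bond.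

The geometry of the saddle point comes before any energy. The calculation gives C7-N8 at 1.59 Å and C4-C7 at 1.93 Å at the transition state. For reference, it gives C4-C7 at 1.51 Å at the reactant end of the path and C7-N8 at 1.40 Å at the product end of the path. The stationary point has a single imaginary frequency of 434i cm-1, and of the stretching of the two forming and breaking bonds in the imaginary mode, C4-C7 makes up 82%.

How far each bond has come is a question of bond orders, and here the bond orders are of Wiberg's kind, in the IAO basis and the charges are IAO charges, at B3LYP-D3(BJ)/def2-SVP. The calculation finds C7-N8 with a bond order of 0.72 at the transition state and C4-C7 with a bond order of 0.51. In terms of progress, C7-N8 has made 66% of its change in bond order, while C4-C7 has made 49% of its change in bond order. The two bonds of the backbone are caught between their drawn extremes, with C9-C4 with a bond order of 1.22 and C9-N8 with a bond order of 1.38. The average is the figure that places the saddle point along the path: the two forming and breaking bonds have made 57% of their change in bond order on average. As to the course of the path, the path runs in two stages through a single transition state, with no minimum between them.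

The charges describe the same point from another side. At the nitrogen terminus the calculation gives N8 with a charge of -0.32 e at the reactant end of the path and N8 with a charge of -0.10 e at the transition state. At the carbon that is left it gives C4 with a charge of -0.05 e at the reactant end of the path and C4 with a charge of -0.18 e at the transition state.

The energies remain, and for them a convention is needed: energies are given in electronic energy at ωB97M-V/def2-TZVP//B3LYP-D3(BJ)/def2-SVP in the gas phase, unless something else is named, and a barrier is counted from the minimum at the reactant end of the path. The calculation gives a barrier of 67.7 kcal/mol in electronic energy above the minimum at the reactant end of the path at ωB97M-V/def2-TZVP//B3LYP-D3(BJ)/def2-SVP in the gas phase. For the step as a whole it gives a reaction energy of 30.2 kcal/mol in electronic energy between the minima at the two ends of the path at ωB97M-V/def2-TZVP//B3LYP-D3(BJ)/def2-SVP in the gas phase.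

The verdicts can now be taken item by item. On the barrier, the blind forecast of 52.0 kcal/mol for the barrier in electronic energy above the minimum at the reactant end of the path at ωB97M-V/def2-TZVP//B3LYP-D3(BJ)/def2-SVP in the gas phase came out 15.7 kcal/mol too low. On the position of the saddle point, the blind forecast that the transition state would be late does not hold: the saddle point is central. On the forming bond, the blind forecast of 1.92 Å for C7-N8 at the transition state came out 0.33 Å too long. On the breaking bond, the forecast of 2.05 Å for C4-C7 came out 0.12 Å too long, which counts as a hit.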